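`CC/[C:8]([N:1]=[N+:3]=[N-:6])=[N:2]\C`

The bond that has to be made is N2-N6, and the bonds that have to change their order are C8-N1, N2-C8, N1-N3 and N3-N6, all within the reaction `CC/[C:8]([N:1]=[N+:3]=[N-:6])=[N:2]\C>>CC[c:8]1[n:1][n:3][n:6][n:2]1C`. The step drawn here, read from left to right, is an azide-tetrazole ring closure.

The reactant, `CC/[C:8]([N:1]=[N+:3]=[N-:6])=[N:2]\C`, is an open chain. At its centre stands C8, which carries three substituents: an ethyl group through a carbon-carbon single bond, the azide group through N1, and N2 through a double bond. The azide group is a chain of three nitrogens, running N1, N3, N6, and it is drawn with a double bond on each side of N3, with a formal positive charge on N3 and a formal negative charge on N6. N2 bears a methyl group besides its double bond to C8.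

The product, `CC[c:8]1[n:1][n:3][n:6][n:2]1C`, is a tetrazole, a five-membered ring of one carbon and four nitrogens. Going round the ring, the atoms are C8, N1, N3, N6 and N2, and N2 is joined back to C8. Reactant and product are isomers, and the product is drawn with no formal charges.

N6, the end of the azide chain, is the atom that meets N2. N2-N6 is the new bond, and it closes the ring. Nothing is lost from the skeleton: every connection between heavy atoms in the reactant is still present in the product. N2 thereby passes from two neighbours to three, namely C8, the methyl carbon and N6. C8-N1, a single bond as drawn in the reactant, gains double-bond character. N2-C8 is drawn double in the reactant and is a ring bond in the product. N1-N3 and N3-N6 are likewise drawn double in the reactant and are ring bonds in the product. The groups at the reacting atoms are two: the ethyl group on C8 and the methyl group on N2, which stand on neighbouring atoms of the ring in the product.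

How far a bond has come means the share that it has made of its change in Wiberg bond order between the path's two ends; energies are electronic, at B3LYP-D3(BJ)/def2-SVP, in the gas phase, counted from the minimum at the reactant end of the path. This step's barrier is 13.5 kcal/mol and its reaction energy -16.7 kcal/mol. The saddle point has N2-N6 at 2.18 Å (bond order 0.33). The 382 steps of its class, computed alike, have a median of 36% for how far the forming bond has come at the saddle point, and eight of ten lie between 23% and 39%; here it is 24%: this step lies at the lower edge of that span, within a point of its end. Up to a reaction energy of +0.9 kcal/mol, their median, these steps make up the half with the lower reaction energies, with saddle points at a median of 25%; the other half at 38%: in this class the bonds have come less far at the saddle points of the steps with the lower reaction energies; this step is of the half with the lower reaction energies. Beside two other classes computed alike, from the most downhill on, each with its median reaction energy and the median of how far the bonds have come at its saddle points: a Diels-Alder reaction with an alkyne as the dienophile, 78 steps: -54.9 kcal/mol, 29%; a six-electron ring closure of a dienylketene to a cyclohexa-2,4-dienone, 94 steps: -28.2 kcal/mol, 28%; this step's class, 382 steps: +0.9 kcal/mol, 36%. On a next step of this step's class allow for 13 points to either side of the class's median: eight of ten or more of its steps lie within that; less far the lower that next step's reaction energy. At the more reliable ωB97M-V/def2-TZVP the median reaction energy for this step's class would be about -5 kcal/mol in place of +0.9 kcal/mol, so over half of the steps counted for it are downhill, not uphill.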